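Let us put the two molecules on the board: `[CH2:3]=[NH+:1][CH2-:5].N#CC[C:6]1=[CH:2]CCCC1>>N#CC[C@@:6]12CCCC[C@@H:2]1[CH2:5][NH:1][CH2:3]2`. The dipole on the left carries nothing but hydrogens: C3 and C5 are methylene ends, and N1 between them holds one hydrogen. On the alkene the two ends differ. C6 is a ring carbon that carries a cyanomethyl group, and C2 carries one hydrogen. A methylene stands between the cyano group and C6. Both alkene carbons belong to a six-membered ring. Two bonds form, C3-C6 and C5-C2, and a five-membered ring closes onto the six-membered one. C6 ends up with four carbon neighbours.

The step drawn here, read from left to right, is a 1,3-dipolar cycloaddition of an azomethine ylide to an alkene. The ring that holds the reacting double bond sits under the dipole's middle atom, and the group on that ring's reacting carbon points away from that atom.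

Let us follow the forecaster through these structures. The forecaster judged the parent ylide to be a very reactive dipole with no stabilizing groups. It reasoned that the cyano group would exert only a weak pull through its methylene. The forecaster expected the alkene to behave as an ordinary alkyl-substituted olefin. It reasoned that this substitution would raise the barrier relative to a bare alkene. The alkene orbitals should be pushed up into a poorer match for the ylide. The ring carbons and the cyanomethyl arm should also block the approach to C6. The forecaster concluded that the ylide's reactivity should offset part of that cost. On the reaction energy the forecaster reasoned that two pi bonds would give way to two carbon-carbon single bonds. It expected the step to run downhill as the high-energy dipole is consumed. The new quaternary carbon and the fused rings should trim that gain.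

Now for the energies: energies are given in electronic energy at ωB97M-V/def2-TZVP//B3LYP-D3(BJ)/def2-SVP in the gas phase and a barrier is counted from the separated molecules, unless something else is named. The calculation finds a barrier that comes to 5.7 kcal/mol in electronic energy above the separated molecules at ωB97M-V/def2-TZVP//B3LYP-D3(BJ)/def2-SVP in the gas phase. The blind forecast of 11.0 kcal/mol for the barrier in electronic energy above the separated molecules at ωB97M-V/def2-TZVP//B3LYP-D3(BJ)/def2-SVP in the gas phase proved 5.3 kcal/mol too high.

We can now walk along the kinds of energy for this one saddle point. Zero-point energy comes first, with a barrier that comes to 7.6 kcal/mol in electronic energy with zero-point energy above the separated molecules at ωB97M-V/def2-TZVP//B3LYP-D3(BJ)/def2-SVP in the gas phase. Next we write a barrier that comes to 6.8 kcal/mol in enthalpy above the separated molecules at ωB97M-V/def2-TZVP//B3LYP-D3(BJ)/def2-SVP in the gas phase. The free energy of activation is the free-energy difference between the saddle point and the starting molecules, the quantity that enters a rate expression. For this step we have a barrier that comes to 19.7 kcal/mol in free energy (harmonic, 1 atm) above the separated molecules at ωB97M-V/def2-TZVP//B3LYP-D3(BJ)/def2-SVP in the gas phase. The Grimme treatment of the low modes brings a barrier that comes to 20.0 kcal/mol in free energy (low modes after Grimme, 1 atm) above the separated molecules at ωB97M-V/def2-TZVP//B3LYP-D3(BJ)/def2-SVP in the gas phase. A change of standard state brings a barrier that comes to 17.9 kcal/mol in free energy (harmonic, 1 M) above the separated molecules at ωB97M-V/def2-TZVP//B3LYP-D3(BJ)/def2-SVP in the gas phase. With both changes we arrive at a barrier that comes to 18.1 kcal/mol in free energy (low modes after Grimme, 1 M) above the separated molecules at ωB97M-V/def2-TZVP//B3LYP-D3(BJ)/def2-SVP in the gas phase.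

Every count up to here starts from the separated molecules. Now we move the zero to the complex of the two partners. Counted that way, we find a barrier that comes to 5.4 kcal/mol in electronic energy above the complex of the two partners at ωB97M-V/def2-TZVP//B3LYP-D3(BJ)/def2-SVP in the gas phase. The same zero gives a barrier that comes to 9.5 kcal/mol in free energy (harmonic, 1 atm) above the complex of the two partners at ωB97M-V/def2-TZVP//B3LYP-D3(BJ)/def2-SVP in the gas phase. Counted from the complex of the two partners the barrier in electronic energy at B3LYP-D3(BJ)/def2-SVP in the gas phase is 1.1 kcal/mol higher than counted from the separated molecules. The depth of the complex is no sharp number here: in a double-zeta basis close partners borrow each other's basis functions, and that lowers both the complex and the transition state by a few kcal/mol against the separated molecules.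

Last comes where the step leads. We note a reaction energy that comes to -60.2 kcal/mol in electronic energy between the minima at the two ends of the path at B3LYP-D3(BJ)/def2-SVP in the gas phase. The better basis brings us to the next entry. We write a reaction energy that comes to -69.0 kcal/mol in electronic energy between the minima at the two ends of the path at ωB97M-V/def2-TZVP//B3LYP-D3(BJ)/def2-SVP in the gas phase. The board also holds a reaction energy that comes to -71.5 kcal/mol in electronic energy between the separate, relaxed molecules of the two sides at ωB97M-V/def2-TZVP//B3LYP-D3(BJ)/def2-SVP in the gas phase. The blind forecast of -58.0 kcal/mol for the reaction energy in electronic energy between the separate, relaxed molecules of the two sides at ωB97M-V/def2-TZVP//B3LYP-D3(BJ)/def2-SVP in the gas phase proved 13.5 kcal/mol too high.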